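Let us put the step on the board: `O=C1CC[C@@]23[C@@H]1[C@@]([C@H](OC(CSc1nc([c:9]c(n1)NC([C@@H](N)C(C)C)=O)OC[CH:7]=[CH2:4])=O)C[C@]([C@H]([C@@H]3C)O)(C=C)C)(C)[C@@H](CC2)C>>C[C@@]1([C@@H](O)[C@H](C)[C@@]23CCC([C@H]3[C@]([C@@H](C1)OC(CSc1nc3[c:9](c(n1)NC([C@H](C(C)C)N)=O)[C@@H:7](CO3)[CH2:4])=O)([C@H](C)CC2)C)=O)C=C`. One new bond has to be made, C7-C9, and the drawing shows none that breaks. C4-C7, the double bond of the allyl group, drops to a single bond. The drawing shows a closure of a five-membered ring by an aryl radical on an allyl group.

Now we read the neighbours of the reacting atoms. C9 belongs to the pyrimidine ring, and it has two ring carbons beside it: one carries the amide nitrogen, the other the ether oxygen of the allyl group. That oxygen is joined to a methylene carbon, and this methylene carbon is bonded to C7. C7 is the inner alkene carbon and C4 the terminal one. In the product, C4 is a methylene radical attached to C7. The thioether sulfur, which links the ring to the polycyclic ester, stands on the ring carbon between the two ring nitrogens.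

Two questions go up on the board. How close are C7 and C9 in the transition structure, and how far has C4-C7 stretched there? The optimised structure has C7-C9 of length 2.25 Å in the transition state, with C4-C7 of length 1.35 Å in the transition structure. Beside these we write C4-C7 measuring 1.32 Å at the start of the path. Then we put down C7-C9 measuring 1.52 Å at the product end of the path, next to C4-C7 measuring 1.48 Å at the product end of the path.

What is the barrier, and where does the step finish? Gas-phase free energy (Grimme's treatment of low modes, at 298 K and 1 atm) is meant, measured from the starting minimum. The geometries and energies were obtained with a neural network potential named OrbMol v2. For this closure the calculation returns a barrier of 6.4 kcal/mol. Beside that number stands a reaction energy of -25.7 kcal/mol, between the path's two minima. The path started from one starting conformer. The potential was trained to match ωB97M-V in def2-TZVPD.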